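`CC(C)(C)[C:2]1=[C:1](C)[CH2:5][CH:8]=[CH:3][CH2:10]1`

Bonds to make and break in this drawing: H10-H5 to make, H10-C10 and C5-H5 to break: `CC(C)(C)[C:2]1=[C:1](C)[CH2:5][CH:8]=[CH:3][CH2:10]1>>CC(C)(C)[c:2]1[c:1](C)[cH:5][cH:8][cH:3][cH:10]1.[H][H]`. The step drawn here, read from left to right, is a loss of dihydrogen from a cyclohexa-1,4-diene to an arene. On the left stands one molecule, a six-membered carbon ring with a methyl group and a tert-butyl group. The methyl group is on C1, the tert-butyl group is on C2, and C2-C1 is one of the two ring double bonds; C8-C3 is the other. C5 and C10 are the ring's two methylene carbons, and they stand across the ring from each other. Each carries two hydrogens: H5 is one of the pair on C5, H10 one of the pair on C10. No substituent other than hydrogen stands on either of them. On the right stand two molecules. One is dihydrogen, made of H10 and H5 and held by the new bond H10-H5. The other is the arene, whose ring carbons are the ones from the left side; C5 and C10 each have one hydrogen there. C10-C2, C10-C3, C1-C5 and C5-C8 are drawn single on the left, and each gains double-bond character in the arene ring. C2-C1 and C8-C3 end as ring bonds of the arene, drawn alike with those four. The class is one in which one molecule becomes two; the level is B3LYP-D3(BJ)/def2-SVP in the gas phase, for geometries and harmonic frequencies too; each reaction energy is the difference between the separate, relaxed molecules of the two sides: what the product side has, less what the reactant side has; 298.15 K, every species an ideal gas at 1 atm. The electronic reaction energy of this step, -2.6 kcal/mol, becomes -16.1 kcal/mol in free energy: the correction amounts to -13.5 kcal/mol. By itself the entropy term is -7.8 kcal/mol: each of the two products has translation and rotation of its own, where the one reactant had a single share; the rest of the correction, -5.7 kcal/mol, is zero-point energy and thermal enthalpy. For the 8,144 computed steps of whatever class in which one molecule becomes two, the largest with 24 non-hydrogen atoms, the corrections have their median at -15.1 kcal/mol; -17.1 kcal/mol to -13.3 kcal/mol holds four in five; without a class to go by, the estimate is the electronic reaction energy less 15.1 kcal/mol, give or take 2.0 kcal/mol. The margin is too narrow for some kinds of splitting, though, which take off about 18 kcal/mol. Counting this class alone, 117 steps give a median correction of -13.8 kcal/mol, four in five between -15.3 kcal/mol and -13.3 kcal/mol; this step's own correction lies inside that range. With the class known, take 13.8 kcal/mol off a further step's electronic reaction energy to get the one in free energy, with a margin of 1.5 kcal/mol, as far as that range reaches from the median; such a margin covers the correction alone and says nothing of how accurate either reaction energy is. The coarser rule, worked on this step, gives -17.7 kcal/mol where the calculation has -16.1 kcal/mol: 1.6 kcal/mol apart, inside the coarser rule's margin of 2.0 kcal/mol. The class's rule yields -2.6 kcal/mol less 13.8 kcal/mol, that is -16.4 kcal/mol, and leaves 0.3 kcal/mol to the computed -16.1 kcal/mol: inside the class's margin of 1.5 kcal/mol; of the two the class's rule lands nearer.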